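At the reactant end of the path, every bond of the two partners stands as drawn: the selenide `O=CC[Se:6]CC=O` and the peracid `C1CC1[C:2](=[O:3])[O:4][OH:7]`. The step as a whole runs `O=CC[Se:6]CC=O.C1CC1[C:2](=[O:3])[O:4][OH:7]>>O=CC[Se:6](CC=O)=[O:7].C1CC1[C:2]([OH:3])=[O:4]`. As drawn, from left to right, this step is an oxidation of a selenide to the selenoxide by a peracid. Se6 is bonded to two methylene carbons, and each of these carries an aldehyde group; Se6 bears no oxygen atom. The peracid has a ring of three carbon atoms. That ring is attached to C2, which bears O3 by a double bond and O4 by a single bond; O4 is joined to O7, and O7 carries H7.

Reading the two sides of the drawing against each other shows what has to change. Se6 ends up doubly bonded to O7, so Se6-O7 forms. O7 leaves the peracid, so O7-O4 breaks. H7 ends up on O3, so H7-O3 forms and O7-H7 breaks. At C2 both oxygen atoms stay in place, while O4-C2 rises to a double bond and C2-O3 drops to a single bond. Se6-O7, O7-O4 and O7-H7 all end at O7.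

Here the level is B3LYP-D3(BJ)/def2-SVP in the gas phase, energies are told in electronic energy and a barrier is measured from the complex of the two partners, save where something else is named. By bond order is meant the Wiberg bond order in the IAO basis. Where on the path does the transition state lie? The transition state comes at 45% of the stretch of the path in which the bonds change. Se6, O7, O4 and H7 are the atoms to read at that point: 45% into the stretch of the path in which the bonds change, the electronic energy at B3LYP-D3(BJ)/def2-SVP in the gas phase stands at 11.6 kcal/mol above the complex of the two partners; Se6-O7 is 2.24 Å long (bond order 0.45), H7-O3 is 1.68 Å long (0.14), O7-H7 is 1.00 Å long (0.72), O7-O4 is 1.83 Å long (0.51). How high is the barrier? The climb comes out as an 11.6 kcal/mol barrier in electronic energy above the complex of the two partners at B3LYP-D3(BJ)/def2-SVP in the gas phase. A second evaluation on the same geometry gives a 20.2 kcal/mol barrier in electronic energy above the complex of the two partners at ωB97M-V/def2-TZVP//B3LYP-D3(BJ)/def2-SVP in the gas phase.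

How far have the bonds come at the transition state? The four forming and breaking bonds have made 27% of their change in bond order at the transition state, on average: by that measure (under 40% early, over 60% late) it is early; where it lies on the way, in per cent of the stretch, is another measure. Which bonds are further along at the transition state? At the transition state, O7-O4 is further along than O7-H7, and at the transition state, H7-O3 is less advanced than Se6-O7. Do the bonds change together or one after the other? Along the path O7-H7 lags behind O7-O4, and along the path H7-O3 lags behind Se6-O7. Along the path H7-O3 and O7-H7 change together. Along the path the bonds change in one stage.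

The bonds to read next are O7-H7 and H7-O3, both at H7: 99% into the stretch of the path in which the bonds change, the electronic energy at B3LYP-D3(BJ)/def2-SVP in the gas phase stands at 6.1 kcal/mol below the complex of the two partners; Se6-O7 is 1.81 Å long (bond order 1.02), H7-O3 is 1.08 Å long (0.60), O7-H7 is 1.45 Å long (0.26), O7-O4 is 2.30 Å long (0.05). At 99% of that stretch the path is not yet at its end: the energy there lies 33.3 kcal/mol above the minimum at the product end of the path. The step as a whole has a reaction energy that comes to -39.4 kcal/mol in electronic energy between the minima at the two ends of the path at B3LYP-D3(BJ)/def2-SVP in the gas phase.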